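What does it cost this open chain to close on itself?

The step as drawn is `CCC[C:8]#[N+:9][N-:5][C:2](OC)=[O:4]>>CCC[c:8]1[n:9][n:5][c:2](OC)[o:4]1`. The step drawn here, read from left to right, is a ring closure of an N-acyl nitrile imine to a 1,3,4-oxadiazole. The ring closes through the carbonyl oxygen of the alkoxycarbonyl group on nitrogen, not through that group's alkoxy oxygen.

Which atoms have to meet? On the left, C8 carries the propyl group and a triple bond to N9, which bears a formal plus charge. N5, next to it, bears a formal minus charge. N5 is joined to C2, and C2 holds the methoxy group and a double bond to O4. The ends of this chain are C8 and O4, so C8-O4 is the bond that forms, and no bond is drawn as breaking. The product holds a five-membered ring.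

What else has to give way? In a drawing of that ring with localised bonds, C2-O4 drops to a single bond and N5-C2 rises to a double bond. C8-N9 is drawn triple on the left and double in that ring.

How much of this has happened at the saddle point? By bond order is meant the Wiberg bond order in the IAO basis, by charge the IAO charge, at B3LYP-D3(BJ)/def2-SVP. The optimised structure has C8-O4 at 2.24 Å at the transition state, against C8-O4 at 1.38 Å at the product end of the path. The new contact carries a bond order of 0.23 for C8-O4 at the transition state. C8-O4 has covered 19% of the way to its product bond order.

And the bonds along the chain? The same structure has a bond order of 1.21 for N5-C2, a bond order of 2.23 for C8-N9 and a bond order of 1.54 for C2-O4.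

Where between reactant and product does this structure lie? The saddle point is early. Does anything interrupt the way from one end to the other? The path has a single stage.

Do the two meeting atoms change their charge on the way to the saddle point? C8 has a charge of 0.10 e on C8 at the reactant end of the path and then a charge of 0.20 e on C8 at the transition state. O4 has a charge of -0.51 e on O4 at the reactant end of the path and then a charge of -0.49 e on O4 at the transition state.

How high is the climb? What follows is electronic energy with zero-point energy at ωB97X-D/def2-SVP on geometries from B3LYP-D3(BJ)/def2-SVP in the gas phase, with each barrier counted from the reactant at its lowest located minimum, wherever nothing else is named. In the calculation, on the geometries optimised at B3LYP-D3(BJ)/def2-SVP, the saddle point's and those of the minima on both sides, the barrier in electronic energy with zero-point energy above the reactant at its lowest located minimum in the gas phase comes to 11.7 kcal/mol at B3LYP-D3(BJ)/def2-SVP, 12.9 kcal/mol at M06-2X/6-311+G(d,p), 12.0 kcal/mol at PBE0-D3(BJ)/def2-SVP, 9.6 kcal/mol at ωB97M-V/def2-TZVP and 12.1 kcal/mol at ωB97X-D/def2-SVP.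

Does a continuum of acetonitrile around the molecule change that picture? Going from the gas phase to the SMD (solvation model based on density) continuum model of acetonitrile at B3LYP-D3(BJ)/def2-SVP, in electronic energy, moves the barrier, counted from the reactant at its lowest located minimum, by 0.8 kcal/mol: the two values count as about the same.

Where does the step end? The closed ring comes out of the calculation with a -24.0 kcal/mol reaction energy between the reactant and the product, each at its lowest located minimum, in electronic energy with zero-point energy at ωB97X-D/def2-SVP//B3LYP-D3(BJ)/def2-SVP in the gas phase.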